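`[H]/N=[CH:3]/[N:4]=[CH2:6]`

A: Two bonds carry this step. C3-H3 breaks and N4-H3 forms. The hydrogen H3 leaves the carbon C3 and lands on the neighbouring nitrogen N4.

B: Show me both ends as drawn.

A: The reactant is `[H]/N=[CH:3]/[N:4]=[CH2:6]`, the product `[H]/N=[C-:3]/[NH+:4]=[CH2:6]`. In the product drawing C3 bears a formal negative charge and N4 a formal positive one. The methylene carbon C6 stays attached to N4, and the imine nitrogen on the other side of C3 keeps its own hydrogen.

B: Donor and receiver atom are directly bonded, then, and the drawing separates charge. How high is the saddle point for such a shift? And how does that number depend on the level that evaluates it?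

A: The geometries come from B3LYP-D3(BJ)/def2-SVP, for the saddle point and for the minima on both sides. The other two levels are single points on those structures. The convention before any energy: barriers are counted from the minimum at the reactant end of the path; unless something else is named they are given in electronic energy, in the gas phase, at B3LYP-D3(BJ)/def2-SVP.

B: Begin with the shifts. What does the step to M06-2X/def2-TZVP do?

A: By the computed energies, in electronic energy in the gas phase, the change from B3LYP-D3(BJ)/def2-SVP to M06-2X/def2-TZVP//B3LYP-D3(BJ)/def2-SVP raises the barrier, counted from the minimum at the reactant end of the path, by 5.1 kcal/mol.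

B: And ωB97M-V/def2-TZVP?

A: There, in electronic energy in the gas phase, the change from B3LYP-D3(BJ)/def2-SVP to ωB97M-V/def2-TZVP//B3LYP-D3(BJ)/def2-SVP raises the barrier, counted from the minimum at the reactant end of the path, by 6.4 kcal/mol.

B: Now the barriers themselves, in the same order of levels.

A: For the transfer of H3, keeping the structures of the saddle point and of the minima on both sides as B3LYP-D3(BJ)/def2-SVP gave them, the barrier in electronic energy above the minimum at the reactant end of the path in the gas phase is 75.1 kcal/mol at B3LYP-D3(BJ)/def2-SVP, 80.2 kcal/mol at M06-2X/def2-TZVP and 81.5 kcal/mol at ωB97M-V/def2-TZVP.

B: What about the energy of the charge-separated product against the reactant? Start with the level of the geometry.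

A: The calculation finds a reaction energy in electronic energy between the minima at the two ends of the path at B3LYP-D3(BJ)/def2-SVP in the gas phase that comes to 45.2 kcal/mol.

B: Then the two single-point levels.

A: The next level yields a reaction energy in electronic energy between the minima at the two ends of the path at M06-2X/def2-TZVP//B3LYP-D3(BJ)/def2-SVP in the gas phase that comes to 49.0 kcal/mol.

B: And the third?

A: It returns a reaction energy in electronic energy between the minima at the two ends of the path at ωB97M-V/def2-TZVP//B3LYP-D3(BJ)/def2-SVP in the gas phase that comes to 49.8 kcal/mol.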